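Exam question: trace the step below from the reactants to the product, and state where its transition state lies and how high its barrier is. `Br[C:2]#[N+:7][O-:3].C[C:9](C)=[CH:4]c1ccccc1F>>C[C:9]1(C)[O:3][N:7]=[C:2](Br)[C@@H:4]1c1ccccc1F`

Answer: two bonds have to be made, C2-C4 and O3-C9, and no bond on the drawing breaks outright. C4-C9 drops to a single bond. C2-N7 is drawn as a triple bond on the left and as a double bond on the right. O3-N7 is drawn as a single bond on both sides. On the left N7 carries a formal positive charge and O3 a formal negative charge; on the right both atoms are neutral. C2 carries the bromine atom on both sides. C4 is the alkene carbon with one hydrogen and the fluorophenyl ring, and C9 is the alkene carbon with two methyl groups. C2 ends up joined to C4 and O3 ends up joined to C9, so O3, N7, C2, C4 and C9 close a ring. The ring drawn in the product has five members.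

The step drawn here, read from left to right, is a 1,3-dipolar cycloaddition of a nitrile oxide to an alkene. The path runs in one stage.

Two conventions apply from here on. Energies are given in electronic energy at B3LYP-D3(BJ)/def2-SVP in the gas phase and a barrier is counted from the complex of the two partners, unless something else is named. Bond orders are Wiberg bond orders in the IAO basis.

The answer now turns to the atoms of the two new bonds, C2 with C4 and O3 with C9. Where does the transition state lie on the stretch that carries these two bonds? The transition state lies at 25% of the stretch of the path in which the bonds change. How does that place grade on the scale from early to late? Early or late is judged here by the bond orders: on average the two forming bonds have come 22% of their way at the transition state (early under 40%, late over 60%), which makes it early; the place on the way, in per cent of the stretch, is a second measure. How high is this saddle point? The calculation gives a barrier of 12.9 kcal/mol at B3LYP-D3(BJ)/def2-SVP in the gas phase, in electronic energy, above the complex of the two partners, beside a barrier of 15.8 kcal/mol at ωB97M-V/def2-TZVP//B3LYP-D3(BJ)/def2-SVP in the gas phase, in electronic energy, above the complex of the two partners.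

The pairs to look at next are C2 with C4 and O3 with C9. Along the path, at 52% of the stretch of the path in which the bonds change, the electronic energy at B3LYP-D3(BJ)/def2-SVP in the gas phase is 3.5 kcal/mol above the complex of the two partners, with C2-C4 at 1.92 Å (bond order 0.65), O3-C9 at 2.18 Å (0.43). Where along the stretch does each new bond reach the middle of its change? C2-C4 is half changed at 41% of the stretch of the path in which the bonds change, and O3-C9 is half changed at 53% of that stretch.

The same two labels, C2-C4 and O3-C9, come up once more. At 96% of the stretch of the path in which the bonds change, the electronic energy at B3LYP-D3(BJ)/def2-SVP in the gas phase is 32.7 kcal/mol below the complex of the two partners, with C2-C4 at 1.56 Å (bond order 0.95), O3-C9 at 1.65 Å (0.79). The point at 96% of that stretch is not the path's end: its energy stands 11.3 kcal/mol above the minimum at the product end of the path. The step has a -44.0 kcal/mol reaction energy at B3LYP-D3(BJ)/def2-SVP in the gas phase, in electronic energy, between the minima at the two ends of the path. B3LYP-D3(BJ)/def2-SVP puts this step's reaction energy too high: on the same geometries ωB97M-V/def2-TZVP gives -54.4 kcal/mol.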